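`COC(=O)[C:3]([C:8](C(C)C)=[CH2:1])=[N+:7]=[N-:9]`

A methyl ester group sits on C3 and an isopropyl group on C8 in the reaction `COC(=O)[C:3]([C:8](C(C)C)=[CH2:1])=[N+:7]=[N-:9]>>COC(=O)[C:3]1=[C:8](C(C)C)[CH2:1][N:9]=[N:7]1`. The step drawn here, read from left to right, is a 1,5-electrocyclisation of a vinyldiazo compound to a 3H-pyrazole. In the reactant, C3 is the diazo carbon, bonded to N7, which is in turn bonded to N9; N7 carries a formal positive charge and N9 a formal negative charge. C3 is also bonded to C8, and C8 carries a double bond to the methylene end C1, which bears two hydrogens and no other substituent. The five atoms C1, C8, C3, N7 and N9 form an open chain, with C1 and N9 at its ends. In the step, the new bond C1-N9 forms between these ends. C1-C8 and C3-N7 drop to single bonds, and C8-C3 rises to a double bond. The product is a neutral five-membered ring of C3, C8, C1, N9 and N7, in which the methylene carbon C1 now bears N9 and the two formal charges are gone. The two barriers told here count from the reactant at its lowest located minimum; in this class one molecule passes through the saddle point; all at B3LYP-D3(BJ)/def2-SVP in the gas phase, the geometries and harmonic frequencies too. Vibrations keep half a quantum each even at absolute zero: the zero-point energy; its change on the way to the saddle point goes into the barrier. In electronic energy the barrier is 25.9 kcal/mol, with zero-point energy 24.7 kcal/mol: this step's correction comes to -1.2 kcal/mol. 74 of this class's steps give a median correction of -1.0 kcal/mol; their middle four fifths span -1.2 kcal/mol to -0.8 kcal/mol; the step told here lies at the lower end of that range. For a further step of the class: its electronic barrier less 1.0 kcal/mol, margin 0.2 kcal/mol: enough in at least four of five counted steps. Here: 24.9 kcal/mol with the median correction, 24.7 kcal/mol by the calculation: 0.2 kcal/mol apart, inside the margin.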